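Which bonds does the step `C=C[C:8]#[N+:2][O-:9].CC[CH:5]=[S:1]>>C=C[C:8]1=[N:2][O:9][C@@H:5](CC)[S:1]1` make, and what does the calculation report for its two sides? A vinyl group sits on C8, the carbon end of the nitrile oxide `C=C[C:8]#[N+:2][O-:9]`, whose other end is O9. An ethyl group and one hydrogen sit on C5, the carbon of the thiocarbonyl group in the thioaldehyde `CC[CH:5]=[S:1]`, whose other end is S1. The step drawn here, read from left to right, is a 1,3-dipolar cycloaddition of a nitrile oxide to a thiocarbonyl group. On the left side, the nitrile oxide has a triple bond C8-N2, a formal positive charge on N2 and a formal negative charge on O9, and the thioaldehyde has a double bond S1-C5. On the right side stands one molecule, `C=C[C:8]1=[N:2][O:9][C@@H:5](CC)[S:1]1`, with a ring of five atoms that holds sulfur, nitrogen and oxygen and carries no formal charge. Two bonds form: C8-S1 joins the carbon end of the nitrile oxide to the sulfur of the thioaldehyde, and O9-C5 joins the oxygen end to the thiocarbonyl carbon. C8-N2 is a double bond in the product, and S1-C5 drops to a single bond. No link between two atoms is lost altogether. C5 is drawn as a stereocentre in the product, with one configuration written. A reaction energy here is the product side's energy less the reactant side's, taken between the separate, relaxed molecules of the two sides; the geometries, the harmonic frequencies and the energies all come from one level, B3LYP-D3(BJ)/def2-SVP in the gas phase; throughout this class two molecules become one; each species counts as an ideal gas at 1 atm, 298.15 K. This step has an electronic reaction energy of -43.7 kcal/mol; in free energy it stands at -26.1 kcal/mol: a correction of +17.6 kcal/mol. The entropy term alone comes to +15.2 kcal/mol: the product is one molecule where two moved and turned freely, and that motion is now vibration; beside the entropy term stands +2.4 kcal/mol of zero-point energy and thermal enthalpy. Taking every class together, over 22,021 computed steps in which two molecules become one, none larger than 28 non-hydrogen atoms, the median of the corrections is +18.1 kcal/mol and four in five fall between +16.1 kcal/mol and +19.7 kcal/mol; for a similar step of a class not counted here: add 18.1 kcal/mol to its electronic reaction energy; margin 2.0 kcal/mol. That margin comes from the classes counted, most of them cycloadditions, and does not hold for every class: many steps that join two molecules add only about 15 kcal/mol. Set apart as this class, 71 counted steps show a median correction of +16.5 kcal/mol, with +15.3 kcal/mol to +18.0 kcal/mol for four in five; this step's own correction lies inside that range. On a further step of the class the estimate of the reaction energy in free energy is its electronic reaction energy plus 16.5 kcal/mol, give or take 1.5 kcal/mol, that range's farthest reach from its median; both margins are on the correction between the two kinds of energy, neither on the level's own error. This step by the coarser rule: -25.6 kcal/mol, against -26.1 kcal/mol from the calculation, a gap of 0.5 kcal/mol, inside that rule's margin of 2.0 kcal/mol. The class's rule yields -43.7 kcal/mol plus 16.5 kcal/mol, that is -27.2 kcal/mol, and leaves 1.1 kcal/mol to the computed -26.1 kcal/mol: inside the class's margin of 1.5 kcal/mol; on this step the rule by the count of molecules is the closer of the two.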